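On seeing `C[C:5](=O)/[C:8](C)=[CH:7]\[CH:6]=[O:4]` beside its three fragments `[C-:6]#[O+:4]`, `CC=O` and `[CH:7]#[C:8]C`, the forecaster pictured a single cyclic event. The forecaster reasoned that the ring of five reacting atoms would be a cramped arrangement for passing a hydrogen across. It thought that turning a formyl group into carbon monoxide should be costly as well. The barrier was expected to lie above that of an ordinary retro-ene reaction through a ring of six. The forecaster argued that the fragments should already be shaped before the energy turns over, so the transition state was expected to be late. At that point C6-C7 was expected to be stretched a long way toward rupture. The forecaster thought that C6-H6 would be stretched but still intact, since it pictured the hydrogen transfer trailing slightly.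

What do the drawn structures alone require? The hydrogen H6 leaves the formyl carbon, so C6-H6 breaks. It arrives at the ketone carbon, so C5-H6 forms. The skeleton gives way at two places: C5-C8 breaks and C6-C7 breaks.

How far has the hydrogen travelled at the saddle point? The starting geometry has C6-H6 measuring 1.12 Å at the reactant end of the path. The calculation then gives C6-H6 measuring 1.75 Å at the transition state, beside C5-H6 measuring 1.17 Å. On the bond that the hydrogen leaves: the forecast of 1.35 Å for C6-H6 came out 0.40 Å too short.

What of the bond that releases carbon monoxide? The calculation starts from C6-C7 measuring 1.47 Å at the reactant end of the path. At the saddle point it gives C6-C7 measuring 1.74 Å at the transition state. On this carbon-carbon distance: the forecast of 2.05 Å for C6-C7 came out 0.31 Å too long. For the other skeletal bond, C6-C7 at the transition state, 1.74 Å, is shorter than C5-C8, 2.38 Å.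

Lengths of unlike bonds are awkward to set side by side, and a common scale is needed. For that scale, charges are IAO charges and bond orders are Wiberg bond orders in the IAO basis, at B3LYP-D3(BJ)/def2-SVP. On it, C5-H6 has covered 83% of the way to its product bond order at the transition state, and C6-H6 has covered 83% of the way to its product bond order. For the two skeletal bonds, C5-C8 has covered 81% of the way to its product bond order, whereas C6-C7 has covered 39% of the way to its product bond order. As to sequence, along the path C6-C7 lags behind C6-H6, and the path runs in one stage. The forecaster's guess that the hydrogen transfer would trail slightly does not hold. Which motion carries the molecule over the top? The calculation finds a single imaginary frequency of 517i cm-1, and of the stretching of the four forming and breaking bonds in the imaginary mode, C6-C7 makes up 41%. Over the set, on average the four forming and breaking bonds stand at 72% of their change in bond order at the transition state. On where the saddle point lies: the blind forecast that the transition state would be late holds: the transition state is late.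

How high is the climb, and does the answer depend on the functional? A convention comes before any energy: energies are given in electronic energy at M06-2X/def2-TZVP//B3LYP-D3(BJ)/def2-SVP in the gas phase, unless something else is named, and a barrier is counted from the minimum at the reactant end of the path. The calculation gives a barrier in electronic energy above the minimum at the reactant end of the path at B3LYP-D3(BJ)/def2-SVP in the gas phase that comes to 85.1 kcal/mol. A second functional gives a barrier in electronic energy above the minimum at the reactant end of the path at ωB97M-V/def2-TZVP//B3LYP-D3(BJ)/def2-SVP in the gas phase that comes to 88.9 kcal/mol. The third gives a barrier in electronic energy above the minimum at the reactant end of the path at M06-2X/def2-TZVP//B3LYP-D3(BJ)/def2-SVP in the gas phase that comes to 86.9 kcal/mol. On the height: the blind forecast of 62.0 kcal/mol for the barrier in electronic energy above the minimum at the reactant end of the path at M06-2X/def2-TZVP//B3LYP-D3(BJ)/def2-SVP in the gas phase came out 24.9 kcal/mol too low.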